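The bond to be made in `CC[C:1](=[CH2:3])[N-:7][N+:4]#[C:9]C>>CC[C:1]1=[N:7][N:4]=[C:9](C)[CH2:3]1` is C9-C3, and none has to be broken. In the reactant, C1 bears the ethyl group and is joined to the methylene end C3 and to N7. N7 carries the formal negative charge and N4 the formal positive charge. C9 bears the methyl group and is joined to N4 by a triple bond. C3 and C9 stand at the two ends of a chain that runs through C1, N7 and N4. Joining these two ends gives a five-membered ring that carries no formal charge. With the new bond in place, C1-C3 drops to a single bond, N7-C1 rises to a double bond, and C9-N4 drops to a double bond. N7-N4 is drawn as a single bond on both sides, and the ethyl and methyl groups keep their places on C1 and C9. The step drawn here, read from left to right, is a 1,5-electrocyclisation of an N-vinyl nitrile imine.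

Two conventions apply here: energies are given in electronic energy at B3LYP-D3(BJ)/def2-SVP in the gas phase, unless something else is named, and a barrier is counted from the minimum at the reactant end of the path, and bond orders are Wiberg bond orders in the IAO basis. The pair to look at is C9 and C3, the two carbons that have to meet: 25% into the stretch of the path in which the bonds change, the electronic energy at B3LYP-D3(BJ)/def2-SVP in the gas phase stands at 17.6 kcal/mol above the minimum at the reactant end of the path; C9-C3 is 2.46 Å long (bond order 0.28). Where does the transition state lie? The transition state lies at 30% of the stretch of the path in which the bonds change. How far apart are C9 and C3 there? 30% into the stretch of the path in which the bonds change, the electronic energy at B3LYP-D3(BJ)/def2-SVP in the gas phase stands at 17.8 kcal/mol above the minimum at the reactant end of the path; C9-C3 is 2.41 Å long (bond order 0.33). How high is the barrier? The calculation gives a barrier of 17.8 kcal/mol in electronic energy above the minimum at the reactant end of the path at B3LYP-D3(BJ)/def2-SVP in the gas phase. Beside it stands a barrier of 14.5 kcal/mol in electronic energy above the minimum at the reactant end of the path at ωB97M-V/def2-TZVP//B3LYP-D3(BJ)/def2-SVP in the gas phase. How far has the bond change come at the transition state? Judged by how far the bond change has come at the transition state, 27% (under 40% early, over 60% late), the transition state is early; the per cent of the stretch says where it lies on the way, which is another measure. The path has a single stage.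

At which point has C9-C3 reached half of its change? C9-C3 reaches half of its change at 48% of the stretch of the path in which the bonds change. C9-C3 is the bond that closes the ring. Then the bond to look at is C9-C3 once more: 76% into the stretch of the path in which the bonds change, the electronic energy at B3LYP-D3(BJ)/def2-SVP in the gas phase stands at 5.6 kcal/mol below the minimum at the reactant end of the path; C9-C3 is 1.91 Å long (bond order 0.83). At 76% of that stretch the path is not yet at its end: the energy there lies 33.7 kcal/mol above the minimum at the product end of the path. The step comes with a reaction energy of -39.3 kcal/mol in electronic energy between the minima at the two ends of the path at B3LYP-D3(BJ)/def2-SVP in the gas phase. On the same geometries the more reliable ωB97M-V/def2-TZVP gives this step a reaction energy of -50.5 kcal/mol.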